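`C[C:3](=O)[O:2]/[C:8](C)=[N:9]/c1cccnc1>>C[C:3](=O)[N:9](c1cccnc1)[C:8](C)=[O:2]`

`COC/[N:9]=[C:8](\C)[O:2][C:3](C)=O>>COC[N:9]([C:8](C)=[O:2])[C:3](C)=O`

Taken from left to right as drawn, the one reaction is a Mumm rearrangement and so is the other.

Same in both the 3-pyridyl member and the methoxymethyl member: the atoms N9, C8, O2 and C3, a methyl group on C8, and the methyl group and carbonyl oxygen on C3. On the left-hand side, each member is one molecule: C8 has a double bond to N9 and a single bond to O2, and O2 carries the acetyl carbon C3. On the right-hand side, each member is again one molecule, with two acetyl groups on N9, one through C3 and one through C8.

The right-hand side has a new bond, N9-C3, and O2-C3 is gone. C8-N9 drops to a single bond, and C8-O2 rises to a double bond.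

The one changed group is the substituent on N9. In the 3-pyridyl member, a ring carbon is bonded to N9, and one ring carbon separates it from the ring nitrogen. In the methoxymethyl member, a methylene carbon is bonded to N9, and it carries the methoxy oxygen. On both sides the group stands directly on N9, an atom whose bonds change. On the left-hand side, C8 is next to N9, with O2 and C3 further off. On the right-hand side, C3 and C8 are both bonded to N9, beside the group.

One definition serves both members: right-hand side less left-hand side, taken between the reactant and the product, each at its lowest located minimum; only the medium changes; the reaction energies stay electronic and at B3LYP-D3(BJ)/def2-SVP; the four numbers rest on the structures optimised in the gas phase; which member has the lower, that is the more negative, reaction energy is said only for differences above 1.0 kcal/mol.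

Taken in the gas phase, the reaction energy is -13.7 kcal/mol in the 3-pyridyl member's case and -20.4 kcal/mol in the methoxymethyl member's, so that the methoxymethyl member lies 6.7 kcal/mol lower.

The 3-pyridyl member has a reaction energy of -14.8 kcal/mol in a conductor-like polarizable continuum model of acetonitrile, the methoxymethyl member one of -20.5 kcal/mol; the difference comes to 5.7 kcal/mol, and the lower value belongs to the methoxymethyl member.

Subtracting the 3-pyridyl member's reaction energy from the methoxymethyl member's gives the energy of a formal exchange: the methoxymethyl member's reaction forwards, the 3-pyridyl member's backwards.

The step from the gas phase to the conductor-like model of acetonitrile changes the reaction energy of the 3-pyridyl member by -1.1 kcal/mol and that of the methoxymethyl member by -0.1 kcal/mol: the difference goes from -6.7 kcal/mol to -5.7 kcal/mol, a change of 1.0 kcal/mol.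

From 109 reactions of this class 136 pairs were formed and counted: 0.7 kcal/mol is the median size of a difference's change, 0.9 kcal/mol that of a reaction energy's shift; in eight pairs out of ten the change is 1.2 kcal/mol or less; a lower member is named in the gas phase in 96 pairs; in the conductor-like model of acetonitrile that member stays lower in 92, gives way in none, and the call is too close in 4; this pair is part of that count.

For one more pair from the class, take the difference in the conductor-like model of acetonitrile to be its value in the gas phase: within 1.2 kcal/mol of that value eight times out of ten; the ranking is kept in 92 of 96 ranked pairs; the 0.7 kcal/mol of a difference compares with 0.9 kcal/mol for a reaction energy on its own: larger, though not double; whether the continuum model is right in itself, these counts do not say.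

This pair's own difference changes by 1.0 kcal/mol between the two settings, within the rule's 1.2 kcal/mol; the methoxymethyl member stays the lower member, in the gas phase and in the conductor-like model of acetonitrile.

How often such an estimate holds was counted on some computed cases of the class; for further cases it may hold less often.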